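We begin at the bonds that change, with the iron dihydride and the aryl ketone on the board: `COc1ccc([C:3](CSC(=S)N2CCOCC2)=[O:8])cc1.[FeH2:5]<-1<-2(<-[C-]#[O+])<-[P:4](C(C)C)(C(C)C)CC[NH:6]1CC[P:7]2(C(C)C)C(C)C>>COc1ccc([C@@H:3](CSC(=S)N2CCOCC2)[O-:8])cc1.[FeH+:5]<-1<-2(<-[C-]#[O+])<-[P:4](C(C)C)(C(C)C)CC[NH:6]2CC[P:7]1(C(C)C)C(C)C`. By the drawing, C3-H5a forms while Fe5-H5a breaks. The drawing shows a hydride transfer from iron to a carbonyl carbon, which gives an ion pair. Reading the metal off the drawing, we find H5a and H5b both on Fe5. The ligands of Fe5 at the start include carbon monoxide and an amine pincer with two diisopropylphosphino arms. The amine nitrogen N6 of that pincer carries H6, and the ketone carbon C3 carries a methoxyphenyl ring and a methylene that leads through sulfur to a morpholine dithiocarbamate. The two molecules lie together as one complex at the start. The energies and structures rest on a neural network potential, OrbMol v2. All three points were computed with paired spins, as a singlet.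

The forecaster was given the drawing, the kind of step, the method and a note on the starting form, and no number. The forecaster read the metal as a low-spin ferrous centre and took H5a as the activated hydride, likely sitting opposite H5b, a strong donor that weakened Fe5-H5a, with the electron-rich phosphine arms adding to the push. The ketone looked moderately reactive to the forecaster, the para methoxy group donating through the ring and damping C3, while the methylene with its sulfur-bearing group withdrew and partly made up for that. The forecaster had H6 on N6 hydrogen-bonded to O8 throughout, holding the ketone in place and easing the growing alkoxide, and took that bifunctional contact to keep the barrier low once the associated pair counted as the start. Charge separation in the gas phase looked costly, yet the forecaster reasoned that the alkoxide stayed tied to the cation through H6, that O8 could lean toward the open iron site and that the remaining hydride helped the cation, which put the ion pair slightly downhill. The forecaster judged that a step near thermoneutral with a highly activated hydride pointed to a slightly early saddle, with Fe5-H5a only modestly stretched and C3-H5a still long.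

Now we write the calculated geometry beside that reasoning, starting with the travelling hydride. C3-H5a is 1.61 Å at the saddle point, and at the transition state Fe5-H5a reads 1.67 Å. For C3-H5a in the transition state the guess was 1.70 Å, 0.09 Å too long. On Fe5-H5a at the saddle point the forecaster offered 1.65 Å, which is 0.02 Å too short. Next we add the oxygen and the amine proton. At the transition state O8···H6 reads 1.81 Å, while N6-H6 measures 1.03 Å in the transition state. O8-C3 is 1.26 Å at the transition state. Then we list what holds the metal. At the transition state Fe5-N6 measures 2.06 Å, and at the transition state Fe5-H5b measures 1.54 Å. Fe5-P7 is 2.22 Å in the transition structure, and Fe5-P4 is 2.20 Å at the saddle. Bond lengths at the start and the end are left out, as too few were checked. Then we turn to the energies. OrbMol v2 was fitted to ωB97M-V/def2-TZVPD, and a small network taught at that level on similar steps corrected the electronic energies. Zero-point energy is missing from the electronic energies, while a hydrogen moves in this step. The scale is gas-phase electronic energy, from the first minimum. We put a saddle point 9.5 kcal/mol above the start on the board. The barrier starts from a single arrangement and conformer of the partners, and a lower one is not ruled out. The guess of 9.5 kcal/mol for the barrier met the computed value. Last we look at the end of the step. The step ends at an ion pair, in which O8 is held by H6 on N6. At the end H5a still bridges to Fe5, though the drawing shows no bond. The step ends 6.3 kcal/mol above its start. The guess for the end minus the start, -1.5 kcal/mol, was 7.8 kcal/mol too low.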